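What can be known before any calculation? The forecaster could see the structures, the bonds that change, the level and the medium, and it could see no number. The step as drawn is `C1C[C:7](=[CH2:4])[C:5]1=[CH2:8].COCC[CH:3]=[O:2]>>COCC[C@H:3]1[CH2:8][C:5]2=[C:7](CC2)[CH2:4][O:2]1`. The step drawn here, read from left to right, is a hetero-Diels-Alder reaction of a diene with a heterodienophile. In the reacting pair, partner A is `[CH2:8]=[C:5]1CC[C:7]1=[CH2:4]`, which bears C4, C5, C7 and C8, and partner B is `COCC[CH:3]=[O:2]`, which bears O2 and C3. Reading the drawing gives the bookkeeping. C8-C3 and C4-O2 are the two new bonds that form. C5-C7 rises to a double bond, while C8-C5, C7-C4 and C3-O2 drop to single bonds.

From there the forecaster had to reason without help. The forecaster reasoned from an unactivated aldehyde and the lack of a catalyst. It argued that a double bond inside the four-membered ring should also push the barrier up. The forecaster thought that the carbonyl carbon would be the electrophilic end and would pair with the nucleophilic end of the diene. It reasoned that the carbon-carbon bond should therefore be the shorter one at the transition state, and that the carbon-oxygen distance should stay long. The forecaster concluded that the transition state would be central and balanced between reactants and product.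

Each of those claims needs a number behind it, so the questions have to be taken one at a time. Does an intermediate stand on the path? The path runs in one stage. The transition state is exo, and its reacting atoms form a ring of six atoms. How close do the reacting ends stand there? The optimised structure has C8-C3 at 2.03 Å at the transition state, and the forecast of 2.05 Å for C8-C3 proved 0.02 Å too long, which counts as a hit. At oxygen the saddle point has C4-O2 at 2.02 Å. The forecast of 2.35 Å for C4-O2 proved 0.33 Å too long. Two distances say little without a yardstick. One comes with C8-C3 at 1.55 Å at the product end of the path and C4-O2 at 1.42 Å.

How much bonding has actually arrived at those distances? Here bond orders are Wiberg bond orders in the IAO basis and charges are IAO charges, at B3LYP-D3(BJ)/def2-SVP. Between the new bonds, the bond order of C8-C3 at the transition state, 0.49, is larger than that of C4-O2, 0.37. The bonds of the old framework have to be read as well, and the saddle point shows a bond order of 1.36 for C5-C7 at the transition state, a bond order of 1.38 for C8-C5 and a bond order of 1.45 for C7-C4. The carbonyl shows a bond order of 1.41 for C3-O2. How far have the two new bonds come? C8-C3 has covered 50% of the way to its product bond order, while C4-O2 has covered 38% of the way to its product bond order. The two forming bonds have made 44% of their change in bond order on average. The blind forecast that the transition state would be central holds: the transition state is central.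

Has charge passed between the partners by this point? Partner A has given up 0.23 e of charge at the transition state, and partner B has taken up 0.23 e of charge at the transition state. Where can it be seen on single atoms? C4 carries -0.31 e on C4 at the reactant end of the path and then -0.13 e on C4 at the transition state. C3 carries 0.28 e on C3 at the reactant end of the path and then 0.16 e on C3 at the transition state. And the frontier orbitals of the separate partners? The gap from the HOMO of partner B to the LUMO of partner A at B3LYP-D3(BJ)/def2-SVP, 5.8 eV, is larger than the gap from the HOMO of partner A to the LUMO of partner B at B3LYP-D3(BJ)/def2-SVP, 5.4 eV.

Only now can the cost be asked about. What follows is electronic energy at ωB97M-V/def2-TZVP on geometries from B3LYP-D3(BJ)/def2-SVP in the gas phase, with each barrier counted from the separated molecules, wherever nothing else is named. Is the climb paid in reshaping the partners, and what comes back from their contact? The 26.1 kcal/mol of electronic energy to distort partner A, the 18.7 kcal/mol of electronic energy to distort partner B and the electronic interaction energy of -21.7 kcal/mol between them add up to the barrier of 23.1 kcal/mol in electronic energy above the separated molecules at B3LYP-D3(BJ)/def2-SVP in the gas phase. What does the whole step deliver from one side to the other? The calculation arrives at a reaction energy that comes to -22.1 kcal/mol between the separate, relaxed molecules of the two sides, in electronic energy at ωB97M-V/def2-TZVP//B3LYP-D3(BJ)/def2-SVP in the gas phase. One quantity remains open, the height of the climb itself. The calculation gives a 28.3 kcal/mol barrier above the separated molecules, in electronic energy at ωB97M-V/def2-TZVP//B3LYP-D3(BJ)/def2-SVP in the gas phase, and the blind forecast of 27.0 kcal/mol for the barrier in electronic energy above the separated molecules at ωB97M-V/def2-TZVP//B3LYP-D3(BJ)/def2-SVP in the gas phase proved 1.3 kcal/mol too low, which counts as a hit.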